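Which bonds have to be made and broken in this reaction: `CCC[CH2:7][c:6]1[n:8][o:4][c:1](=O)[o:9]1>>CCC[CH2:7][N:8]=[C:6]=[O:9].O=[C:1]=[O:4]`?

As drawn, from left to right, this step is a loss of carbon dioxide from a dioxazolone to an isocyanate (the Lossen type).

Start with the bonds, taking them one at a time. C7-N8 forms, and three bonds break: C7-C6, N8-O4 and C1-O9. Two further bonds change their order: C6-O9 rises to a double bond, and O4-C1 rises to a double bond as well.

Now let us walk through the reactant, giving each of those labels its place. It is a five-membered ring with a butyl chain on it. The ring holds two carbons, two oxygens and one nitrogen. Going round it, you meet C6, N8, O4, C1 and O9, and O9 links back to C6. C6 is the ring carbon that carries the chain. The link runs through C7, a methylene carbon bearing two hydrogens and the propyl remainder of the chain. N8 bears no hydrogen and no substituent: its two neighbours are C6 and O4. O4 stands between N8 and C1, and O9 stands between C1 and C6. C1 is the carbonyl carbon: besides its two ring oxygens it bears an exocyclic oxygen. That oxygen has a double bond to C1 on both sides of the arrow.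

Now read the right-hand side. The breaks at N8-O4 and C1-O9 cut the ring into two fragments. In the isocyanate, N8 now bears the butyl chain through C7, and C6 bears N8 and O9 alone. In carbon dioxide, C1 bears O4 and the exocyclic oxygen.

The geometries come from B3LYP-D3(BJ)/def2-SVP; the barriers, electronic energies in the gas phase, count from the reactant at its lowest located minimum.

This step's barrier reads 45.8 kcal/mol at M06-2X/def2-TZVP and 41.9 kcal/mol at ωB97M-V/def2-TZVP, a move by -3.9 kcal/mol.

Eight of ten of the 132 steps of its class computed alike show a move between -4.8 kcal/mol and -3.6 kcal/mol, with a median of -4.2 kcal/mol: this step lies inside that span.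

In eight of ten or more of these steps the class's median, added to the barrier at M06-2X/def2-TZVP, gave the barrier at ωB97M-V/def2-TZVP to within 0.6 kcal/mol: on a next step of the class computed alike allow for that much.

For this step too the sum came within the allowance: 41.6 kcal/mol, 0.3 kcal/mol from its barrier at ωB97M-V/def2-TZVP.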